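In `CS/[CH:1]=[CH:4]/[CH:7]=[CH2:5].O=C1C[C:2](=[CH2:3])C(=O)O1>>CS[C@@H:1]1[CH:4]=[CH:7][CH2:5][C@@:2]2(CC(=O)OC2=O)[CH2:3]1`, the bonds that have to be made are C5-C2 and C1-C3. As drawn, from left to right, this step is a Diels-Alder reaction. As drawn, C5-C7, C4-C1 and C2-C3 each drop to a single bond, and C7-C4 rises to a double bond. The sulfur atom with its methyl group stands on C1, at one end of the four-carbon chain C1, C4, C7, C5. C3 is the methylene end of the other molecule, and C2 is a member of its five-membered ring, which holds two carbonyl groups and a ring oxygen. In the product, C1, C4, C7, C5, C2 and C3 make a six-membered ring, C2 belongs to both rings, and the remaining double bond stands between C7 and C4.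

The structures of the saddle point and of the minima on both sides were optimised at B3LYP-D3(BJ)/def2-SVP. At the saddle point the reacting atoms form a ring of six atoms, and the transition state is endo. Two questions are open: how high is the barrier at that level, and how far does the number differ when the energy is taken at other levels on those structures? Unless something else is named, an energy here is an electronic energy at B3LYP-D3(BJ)/def2-SVP in the gas phase, and a barrier is counted from the separated molecules. For the step as drawn, the calculation arrives at a 9.9 kcal/mol barrier in electronic energy above the separated molecules at B3LYP-D3(BJ)/def2-SVP in the gas phase. Between the two sides stands a reaction energy in electronic energy between the separate, relaxed molecules of the two sides at B3LYP-D3(BJ)/def2-SVP in the gas phase that comes to -44.0 kcal/mol.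

The remaining levels are single points on those structures, taken one functional after another and, within a functional, one basis set after another. The opening single point keeps the functional of the optimisation, changes the basis set and yields a 9.7 kcal/mol barrier in electronic energy above the separated molecules at B3LYP-D3(BJ)/6-31G(d)//B3LYP-D3(BJ)/def2-SVP in the gas phase. For the two sides it yields a reaction energy in electronic energy between the separate, relaxed molecules of the two sides at B3LYP-D3(BJ)/6-31G(d)//B3LYP-D3(BJ)/def2-SVP in the gas phase that comes to -44.1 kcal/mol. Set against B3LYP-D3(BJ)/def2-SVP, B3LYP-D3(BJ)/6-31G(d)//B3LYP-D3(BJ)/def2-SVP moves the barrier, counted from the separated molecules, by 0.2 kcal/mol, which counts as about the same, both in electronic energy in the gas phase.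

The second single point brings in another functional on that basis set and gives a 12.2 kcal/mol barrier in electronic energy above the separated molecules at M06-2X/6-31G(d)//B3LYP-D3(BJ)/def2-SVP in the gas phase. Its figure for the two sides is a reaction energy in electronic energy between the separate, relaxed molecules of the two sides at M06-2X/6-31G(d)//B3LYP-D3(BJ)/def2-SVP in the gas phase that comes to -50.4 kcal/mol. Set against B3LYP-D3(BJ)/def2-SVP, M06-2X/6-31G(d)//B3LYP-D3(BJ)/def2-SVP raises the barrier, counted from the separated molecules, by 2.3 kcal/mol, both in electronic energy in the gas phase.

That functional then comes with a different basis set, which gives a 15.8 kcal/mol barrier in electronic energy above the separated molecules at M06-2X/def2-TZVP//B3LYP-D3(BJ)/def2-SVP in the gas phase. The two sides are separated here by a reaction energy in electronic energy between the separate, relaxed molecules of the two sides at M06-2X/def2-TZVP//B3LYP-D3(BJ)/def2-SVP in the gas phase that comes to -43.5 kcal/mol. Set against B3LYP-D3(BJ)/def2-SVP, M06-2X/def2-TZVP//B3LYP-D3(BJ)/def2-SVP raises the barrier, counted from the separated molecules, by 5.9 kcal/mol, both in electronic energy in the gas phase.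

The closing single point uses a third functional with a basis set of its own and gives a 15.8 kcal/mol barrier in electronic energy above the separated molecules at ωB97X-D/6-311+G(d,p)//B3LYP-D3(BJ)/def2-SVP in the gas phase. For the two sides it has a reaction energy in electronic energy between the separate, relaxed molecules of the two sides at ωB97X-D/6-311+G(d,p)//B3LYP-D3(BJ)/def2-SVP in the gas phase that comes to -48.1 kcal/mol. Set against B3LYP-D3(BJ)/def2-SVP, ωB97X-D/6-311+G(d,p)//B3LYP-D3(BJ)/def2-SVP raises the barrier, counted from the separated molecules, by 5.9 kcal/mol, both in electronic energy in the gas phase.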